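`CC(C)(C)[N:5]=[N+:3]=[N-:1].C[C:4](C=O)=[CH2:2]`

The ring of atoms in which the bonds change has five members, N5, N3, N1, C4 and C2, and the reaction as drawn is `CC(C)(C)[N:5]=[N+:3]=[N-:1].C[C:4](C=O)=[CH2:2]>>CC(C)(C)[N:5]1[N:3]=[N:1][C@:4](C)(C=O)[CH2:2]1`.

As drawn, from left to right, this step is a 1,3-dipolar cycloaddition of an azide to an alkene.

On the left stands the azide `CC(C)(C)[N:5]=[N+:3]=[N-:1]`, a chain of three nitrogen atoms. N5 carries the tert-butyl group, N3 in the middle bears the formal positive charge, and N1 at the open end bears the formal negative charge. The partner `[CH2:2]=[C:4](C)C=O` has a methylene end, C2, joined by a double bond to C4, and C4 carries a methyl group and the aldehyde group.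

On the right stands `CC(C)(C)[N:5]1[CH2:2][C@@:4](C)(C=O)[N:1]=[N:3]1`, a five-membered ring in which N5 is joined to C2 and N1 to C4, so two new bonds form, N5-C2 and N1-C4. C2-C4 drops to a single bond. N5-N3 drops to a single bond. C4 has four different neighbours in the ring compound: N1, C2, the methyl group and the aldehyde group. The tert-butyl group stays on N5.

Now to the calculation, where the level is B3LYP-D3(BJ)/def2-SVP in the gas phase, the energies are given in electronic energy and a barrier is counted from the complex of the two partners, unless something else is named. Throughout, by bond order is meant the Wiberg bond order in the IAO basis.

At a point on the way up, what are the distances N5-C2 and N1-C4, and what is the energy? Once 26% of the stretch of the path in which the bonds change lies behind, the electronic energy at B3LYP-D3(BJ)/def2-SVP in the gas phase has come to 13.1 kcal/mol above the complex of the two partners; N5-C2 measures 2.21 Å (bond order 0.21), N1-C4 measures 2.47 Å (0.12).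

Where does the transition state lie? The transition state comes at 44% of the stretch of the path in which the bonds change.

How high does that saddle point stand? The climb comes out as a 16.1 kcal/mol barrier in electronic energy above the complex of the two partners at B3LYP-D3(BJ)/def2-SVP in the gas phase. A second computed value stands beside it: a 19.6 kcal/mol barrier in electronic energy above the complex of the two partners at ωB97M-V/def2-TZVP//B3LYP-D3(BJ)/def2-SVP in the gas phase.

How far have the two new bonds come at that saddle point? At the transition state the two forming bonds stand, on average, at 36% of their change in bond order; under 40% counts as early and over 60% as late, so it is early; the per cent of the stretch measures something else, the place on the way. The transition state is s-cis: the carbonyl group on C4 has its oxygen on the same side of its bond to C4 as the double bond C2-C4.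

The path runs in one stage. What do N5-C2 and N1-C4 look like on the far side of the saddle point? Once 96% of the stretch of the path in which the bonds change lies behind, the electronic energy at B3LYP-D3(BJ)/def2-SVP in the gas phase has come to 11.8 kcal/mol below the complex of the two partners; N5-C2 measures 1.51 Å (bond order 0.94), N1-C4 measures 1.67 Å (0.84).

From the point at 96% of that stretch the energy has 6.5 kcal/mol yet to fall to the minimum at the product end of the path. The calculation gives a -18.3 kcal/mol reaction energy in electronic energy between the minima at the two ends of the path at B3LYP-D3(BJ)/def2-SVP in the gas phase.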